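Let us look at what is on the board: `[CH2:8]=[N+:9]=[N-:4].C[C:6]#[C:2]C1CCCC1>>C[C:6]1=[C:2](C2CCCC2)[CH2:8][N:9]=[N:4]1`. C2 carries the cyclopentyl ring and C6 carries a methyl group, and these two carbons are the ends of the triple bond. Neither of them bears a hydrogen. C8 is the methylene end of the other partner, bound to N9, and N4 is its terminal nitrogen with the formal negative charge. N9 carries the formal positive charge.

The step drawn here, read from left to right, is a 1,3-dipolar cycloaddition of a diazo compound to an alkyne.

Two bonds form, C8-C2 and N4-C6, and the product ring holds five atoms: C6, C2, C8, N9 and N4. We draw C8-N9 as a double bond on the left, and it drops to a single bond on the right. C2-C6 is drawn triple on the left and double on the right.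

What should we make of this before any number? The forecaster reasoned that the occupied orbital of the dipole would interact with the empty orbital of the alkyne. It reasoned that two alkyl groups would leave that empty orbital high and the orbital gap wide. The forecaster expected a barrier above that of an activated, electron-poor alkyne. It thought that substitution at both ends of the triple bond would make the alkyne less reactive than a terminal one. The forecaster reasoned that two strong sigma bonds would outweigh the lost pi bonds and the bent dipole; it expected a clearly exothermic step.

Now we need a number, and a convention to go with it. The level is ωB97M-V/def2-TZVP//B3LYP-D3(BJ)/def2-SVP in the gas phase, the energies are given in electronic energy and a barrier is counted from the complex of the two partners, unless something else is named. For this saddle point the calculation gives a barrier of 23.1 kcal/mol above the complex of the two partners, in electronic energy at ωB97M-V/def2-TZVP//B3LYP-D3(BJ)/def2-SVP in the gas phase. Concerning that climb, the blind forecast of 22.0 kcal/mol for the barrier in electronic energy above the complex of the two partners at ωB97M-V/def2-TZVP//B3LYP-D3(BJ)/def2-SVP in the gas phase lies 1.1 kcal/mol under the calculated value and counts as a hit.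

Let us go along the row of methods. With the saddle point and the minima on both sides kept as optimised at B3LYP-D3(BJ)/def2-SVP, the barrier in electronic energy above the complex of the two partners in the gas phase comes to 20.9 kcal/mol at B3LYP-D3(BJ)/def2-SVP, 21.9 kcal/mol at B3LYP-D3(BJ)/def2-TZVP, 22.2 kcal/mol at M06-2X/6-31G(d), 20.1 kcal/mol at PBE0-D3(BJ)/def2-SVP and 23.1 kcal/mol at ωB97M-V/def2-TZVP. We now compare each one with the method that made the geometries. In electronic energy in the gas phase, the change from B3LYP-D3(BJ)/def2-SVP to B3LYP-D3(BJ)/def2-TZVP//B3LYP-D3(BJ)/def2-SVP moves the barrier, counted from the complex of the two partners, by 1.0 kcal/mol: the two values count as about the same. Next, in electronic energy in the gas phase, the change from B3LYP-D3(BJ)/def2-SVP to M06-2X/6-31G(d)//B3LYP-D3(BJ)/def2-SVP raises the barrier, counted from the complex of the two partners, by 1.3 kcal/mol. Then, in electronic energy in the gas phase, the change from B3LYP-D3(BJ)/def2-SVP to PBE0-D3(BJ)/def2-SVP//B3LYP-D3(BJ)/def2-SVP moves the barrier, counted from the complex of the two partners, by 0.8 kcal/mol: the two values count as about the same.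

Where does the step lead? We find a reaction energy of -47.9 kcal/mol between the minima at the two ends of the path, in electronic energy at B3LYP-D3(BJ)/def2-SVP in the gas phase. We also have a reaction energy of -51.5 kcal/mol between the minima at the two ends of the path, in electronic energy at ωB97M-V/def2-TZVP//B3LYP-D3(BJ)/def2-SVP in the gas phase. The blind forecast of -42.0 kcal/mol for the reaction energy in electronic energy between the minima at the two ends of the path at ωB97M-V/def2-TZVP//B3LYP-D3(BJ)/def2-SVP in the gas phase lies 9.5 kcal/mol over the calculated value.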